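`C[C:3]1(C)[C:5](=O)[O:9][C@@H:6]1C1OCCO1>>C[C:3](C)=[CH:6]C1OCCO1.O=[C:5]=[O:9]`

`C[C:3]1(C)[C:5](=O)[O:9][C@@H:6]1c1ccoc1>>C[C:3](C)=[CH:6]c1ccoc1.O=[C:5]=[O:9]`

The two reactions shown share their class: either one, taken from left to right as drawn, is a loss of carbon dioxide from a beta-lactone ([2+2] cycloreversion to an alkene).

Same in the 1,3-dioxolan-2-yl member and the 3-furyl member: one molecule on the left-hand side, a four-membered lactone ring, and two molecules on the right-hand side, an alkene and carbon dioxide. The ring atoms are, in order, C3, C5, O9 and C6, with C6 bonded back to C3. C3 carries two methyl groups, C5 a carbonyl oxygen, C6 one hydrogen. On the right-hand side, two ring bonds are gone: C3-C5 breaks and C6-O9 breaks. C3-C6 rises to a double bond, the one of the alkene. O9-C5 rises to a double bond too, in carbon dioxide, which is made up of C5, O9 and the carbonyl oxygen.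

The one group that is changed stands directly on C6, an atom whose bonds change. On the left-hand side that puts it next to O9 and C3; on the right-hand side it sits on the alkene carbon C6. In the 1,3-dioxolan-2-yl member the group is a saturated five-membered ring with two oxygens, joined through the carbon between those oxygens. In the 3-furyl member it is a furan ring, five-membered with one oxygen and two double bonds, joined through a ring carbon that is not bonded to the oxygen.

Lower means further towards the negative; at 1.0 kcal/mol or less apart, two reaction energies are too close to call; the same structures, those optimised at B3LYP-D3(BJ)/def2-SVP, are used at both levels; only the level changes; the reaction energies stay electronic and in the gas phase; for both members the reaction energy is taken between the separate, relaxed molecules of the two sides, right-hand side less left-hand side.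

For the reaction energy at B3LYP-D3(BJ)/def2-SVP the calculation returns -6.7 kcal/mol for the 1,3-dioxolan-2-yl member and -11.6 kcal/mol for the 3-furyl member; the 3-furyl member's reaction energy is the lower of the two, by 4.9 kcal/mol.

The 1,3-dioxolan-2-yl member has a reaction energy of -14.6 kcal/mol at B3LYP-D3(BJ)/def2-TZVP, the 3-furyl member one of -17.0 kcal/mol; the 3-furyl member's reaction energy is the lower of the two, by 2.4 kcal/mol.

On paper, the 3-furyl member's reaction forwards and the 1,3-dioxolan-2-yl member's backwards add up to an exchange, whose energy is the 3-furyl member's reaction energy less the 1,3-dioxolan-2-yl member's.

The step from B3LYP-D3(BJ)/def2-SVP to B3LYP-D3(BJ)/def2-TZVP changes the reaction energy of the 1,3-dioxolan-2-yl member by -7.9 kcal/mol and that of the 3-furyl member by -5.4 kcal/mol; the difference between the two changes by 2.5 kcal/mol, from -4.9 kcal/mol to -2.4 kcal/mol.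

Within the class (196 counted pairs from 106 reactions), 0.3 kcal/mol is the median size of a difference's change, 5.7 kcal/mol that of a reaction energy's shift; in eight pairs out of ten the change is 0.6 kcal/mol or less; ranking is possible at B3LYP-D3(BJ)/def2-SVP for 140 pairs: at B3LYP-D3(BJ)/def2-TZVP the ranking comes out the same in 133, opposite in none, too close to call in 7; this pair was itself counted for the class.

For a pair of the class that was not counted, estimate the difference at B3LYP-D3(BJ)/def2-TZVP by the one at B3LYP-D3(BJ)/def2-SVP; eight times out of ten the two lie within 0.6 kcal/mol; in 133 of the 140 ranked pairs the lower member stays the same; a difference changes by 0.3 kcal/mol in the median, a reaction energy on its own shifts by 5.7 kcal/mol: at least twice as much; what is measured is the change of level, not the error of either level.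

Held against that rule, this pair's difference changes by 2.5 kcal/mol, outside the rule's 0.6 kcal/mol; and the 3-furyl member keeps the lower reaction energy from B3LYP-D3(BJ)/def2-SVP to B3LYP-D3(BJ)/def2-TZVP.

How often such an estimate holds was counted on some computed cases of the class; for further cases it may hold less often.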